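What happens, bond by bond, when this four-membered oxygen ring carrying a trifluoromethyl group opens?

Let us begin by reading the groups off the drawing: `N#Cc1ccc([C@H:5]2[CH:3]=[C:9](C(F)(F)F)[O:1]2)cc1>>N#Cc1ccc(/[CH:5]=[CH:3]/[C:9](C(F)(F)F)=[O:1])cc1`.

As drawn, from left to right, this step is a four-electron ring opening of a 2H-oxete.

On the left stands a four-membered ring made of O1, C5, C3 and C9. C5 is the stereocentre of this molecule: it bears one hydrogen and a para-cyanophenyl group, and its two ring bonds run to O1 and C3. C3, next to it, carries one hydrogen. C9 bears the trifluoromethyl group and has no hydrogen; it is joined to O1 by a single bond and to C3 by the double bond of the ring.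

On the right stands an open chain, a trifluoromethyl ketone whose carbonyl carbon C9 is attached to a carbon-carbon double bond, drawn trans. The para-cyanophenyl group sits at the far end of that chain, on C5.

Between the two drawings, O1-C5 breaks. O1-C9 rises to a double bond and becomes the ketone's carbonyl. C3-C5 rises to a double bond, and C9-C3 drops to a single bond. C5 ends up with three neighbours, the hydrogen, the aryl carbon and C3, and it is no longer a stereocentre.

The geometries are those optimised in the gas phase, and a solvent model enters by single-point energies on them; a barrier is counted from the reactant at its lowest located minimum; barriers are told in electronic energy, at B3LYP-D3(BJ)/def2-SVP.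

From the gas phase to a conductor-like polarizable continuum model of acetonitrile this step's barrier goes from 16.9 kcal/mol to 15.2 kcal/mol; that makes a shift of -1.7 kcal/mol.

Among the steps counted for the class, 318 in all, this change of medium moves the barrier by -1.7 kcal/mol in the median; -2.4 kcal/mol to -0.8 kcal/mol covers eight of ten steps; this step is one of the counted; it lies within that span.

As for a further step of this class, take 1.7 kcal/mol off the value in the gas phase, and the result estimates that step's barrier in the conductor-like model of acetonitrile; the margin on that is 0.9 kcal/mol (so far does the span reach from its median); such a margin leaves the continuum model's own error aside; more than half of the median shift is margin here (0.9 kcal/mol of 1.7 kcal/mol): the direction carries to a further step, the size much less so.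

Put to this step, the rule gives 16.9 kcal/mol less 1.7 kcal/mol, or 15.2 kcal/mol: to the tenth the barrier computed in the conductor-like model of acetonitrile; with nothing taken off the gap would be 1.7 kcal/mol.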